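The groups on and next to the reacting atoms can be read directly from the drawn reaction: `COc1cccc([C:7]#[N+:4][CH-:1][C:8](C)=[CH2:9])c1>>COc1cccc([C:7]2=[N:4][CH:1]=[C:8](C)[CH2:9]2)c1`. As drawn, from left to right, this step is a 1,5-electrocyclisation of a C-vinyl nitrile ylide. In the reactant, C7 carries a phenyl ring with a methoxy group meta to it, and C7 is triply bonded to N4, which bears the formal positive charge. N4 is joined to C1, a carbon with one hydrogen and the formal negative charge. C1 is joined in turn to C8, which carries a methyl group and is doubly bonded to C9, a methylene end with two hydrogens. The product is a neutral five-membered ring made up of four carbons and one nitrogen, with a methyl group and a methoxy-substituted phenyl ring as its substituents. The new bond is C7-C9, which links the carbon bearing the phenyl ring to the methylene end, and no bond between two atoms is drawn as gone. C8-C9 drops to a single bond, and C1-C8 rises to a double bond. C7-N4, drawn triple in the reactant, is drawn double in the product, where N4 carries no formal charge and C1 keeps its one hydrogen as a ring carbon with a formal charge of zero. All energies are electronic energies in the gas phase; by reaction energy is meant the difference between the reactant and the product, each at its lowest located minimum; both levels are run on one set of geometries, from B3LYP-D3(BJ)/def2-SVP. The reaction energy of this step is -43.5 kcal/mol at B3LYP-D3(BJ)/def2-SVP, -41.6 kcal/mol at B3LYP-D3(BJ)/def2-TZVP: a shift of +1.9 kcal/mol. In this class, with 99 steps counted, the median shift is +1.2 kcal/mol and eight of ten fall between +0.6 kcal/mol and +1.9 kcal/mol; among those counted, this step lies at the upper end of that span. For a further step of this class, the class's rule gives its reaction energy at B3LYP-D3(BJ)/def2-TZVP as the one at B3LYP-D3(BJ)/def2-SVP plus 1.2 kcal/mol; the margin is 0.7 kcal/mol, that span's farthest reach from its median; it is the shift's spread that the margin measures: how near either level comes to the true value is another matter. Worked on this step, -43.5 kcal/mol plus 1.2 kcal/mol makes -42.3 kcal/mol; at B3LYP-D3(BJ)/def2-TZVP the calculation gives -41.6 kcal/mol, a gap of 0.7 kcal/mol, inside the margin. B3LYP-D3(BJ)/def2-TZVP puts this step's reaction energy too high: on the same geometries ωB97M-V/def2-TZVP gives -51.1 kcal/mol.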